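Let me start with the drawing. `CS(=O)(=O)[N:1]=[N+:5]=[N-:3].CO/[CH:9]=[CH:8]/C=O>>CO[C@@H:9]1[N:3]=[N:5][N:1](S(C)(=O)=O)[C@H:8]1C=O` On the left, N1 carries the methylsulfonyl group and stands at one end of the chain N1, N5, N3. In the alkene, C9 carries the methoxy group, C8 carries the aldehyde group, and a double bond joins the two carbons. On the right, N1 is bonded to C8 and N3 to C9, so a ring of five atoms closes: N1, N5, N3, C9, C8. Two bonds form, N1-C8 and N3-C9. C8-C9 drops to a single bond, and so does N1-N5. The step drawn here, read from left to right, is a 1,3-dipolar cycloaddition of an azide to an alkene.

How high is the saddle point? How far does that number differ from level to level? And what about the reaction energy? I settle the structures now. The saddle point and the minima on both sides were optimised at B3LYP-D3(BJ)/def2-SVP. At that saddle point the reacting atoms form a ring of five atoms, and the carbonyl group on C8 is s-trans. Every other level is a single point on those structures.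

The setting, unless another is named: electronic energy, B3LYP-D3(BJ)/def2-SVP, the gas phase, with a barrier measured from the separated molecules. I begin there, and the calculation gives a barrier of 17.8 kcal/mol at B3LYP-D3(BJ)/def2-SVP in the gas phase, in electronic energy, above the separated molecules. For the whole step I write down a reaction energy of -17.5 kcal/mol at B3LYP-D3(BJ)/def2-SVP in the gas phase, in electronic energy, between the separate, relaxed molecules of the two sides.

Now I change the basis set. This step has a barrier of 17.0 kcal/mol at B3LYP-D3(BJ)/6-31G(d)//B3LYP-D3(BJ)/def2-SVP in the gas phase, in electronic energy, above the separated molecules. Its energy of reaction is a reaction energy of -17.5 kcal/mol at B3LYP-D3(BJ)/6-31G(d)//B3LYP-D3(BJ)/def2-SVP in the gas phase, in electronic energy, between the separate, relaxed molecules of the two sides. I compare the barriers: from B3LYP-D3(BJ)/def2-SVP to B3LYP-D3(BJ)/6-31G(d)//B3LYP-D3(BJ)/def2-SVP the barrier, counted from the separated molecules, moves by 0.8 kcal/mol: the two values count as about the same; both barriers are in electronic energy in the gas phase.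

Next I take PBE0-D3(BJ)/def2-TZVP. The saddle point now stands at a barrier of 23.9 kcal/mol at PBE0-D3(BJ)/def2-TZVP//B3LYP-D3(BJ)/def2-SVP in the gas phase, in electronic energy, above the separated molecules. The two sides differ by a reaction energy of -18.0 kcal/mol at PBE0-D3(BJ)/def2-TZVP//B3LYP-D3(BJ)/def2-SVP in the gas phase, in electronic energy, between the separate, relaxed molecules of the two sides. Again I compare: from B3LYP-D3(BJ)/def2-SVP to PBE0-D3(BJ)/def2-TZVP//B3LYP-D3(BJ)/def2-SVP the barrier, counted from the separated molecules, rises by 6.1 kcal/mol; both barriers are in electronic energy in the gas phase.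

On to M06-2X/def2-TZVP. Here I find a barrier of 29.4 kcal/mol at M06-2X/def2-TZVP//B3LYP-D3(BJ)/def2-SVP in the gas phase, in electronic energy, above the separated molecules. The step itself comes with a reaction energy of -16.3 kcal/mol at M06-2X/def2-TZVP//B3LYP-D3(BJ)/def2-SVP in the gas phase, in electronic energy, between the separate, relaxed molecules of the two sides. The comparison is quick: from B3LYP-D3(BJ)/def2-SVP to M06-2X/def2-TZVP//B3LYP-D3(BJ)/def2-SVP the barrier, counted from the separated molecules, rises by 11.6 kcal/mol; both barriers are in electronic energy in the gas phase.

One level remains, ωB97X-D/def2-TZVP. The calculation there yields a barrier of 29.4 kcal/mol at ωB97X-D/def2-TZVP//B3LYP-D3(BJ)/def2-SVP in the gas phase, in electronic energy, above the separated molecules. For the two sides I note a reaction energy of -15.9 kcal/mol at ωB97X-D/def2-TZVP//B3LYP-D3(BJ)/def2-SVP in the gas phase, in electronic energy, between the separate, relaxed molecules of the two sides. I make the final comparison: from B3LYP-D3(BJ)/def2-SVP to ωB97X-D/def2-TZVP//B3LYP-D3(BJ)/def2-SVP the barrier, counted from the separated molecules, rises by 11.6 kcal/mol; both barriers are in electronic energy in the gas phase.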